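A methyl group on the positively charged nitrogen, a methylene carbon at each end of the reacting chain and a dioxolane ring on the inner vinyl carbon are the groups to note in the drawing `C[N+:4]([CH-:5][C:9](C1OCCO1)=[CH2:2])=[CH2:6]>>C[N:4]1[CH:5]=[C:9](C2OCCO2)[CH2:2][CH2:6]1`.

The step drawn here, read from left to right, is a 1,5-electrocyclisation of a C-vinyl azomethine ylide.

Take the reactant along its chain, which runs C6, N4, C5, C9, C2. C6 is a methylene carbon, double-bonded to N4. N4 carries the formal positive charge and the methyl group, and it is also singly bonded to C5. C5 bears one hydrogen and the formal negative charge. C5 is singly bonded to C9, and C9 is double-bonded to C2, the second methylene carbon. C9 bears no hydrogen: its remaining substituent is the dioxolane ring, attached through the ring carbon that lies between the two oxygens. That ring carbon bears one hydrogen. The dioxolane ring is a cyclic acetal, and it is drawn unchanged on both sides of the reaction, as is the methyl group. No hydrogen changes its place between the two drawings.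

The two ends of the chain meet: C6-C2 forms, and it is the one bond that forms in this step. N4-C6 drops to a single bond, and C9-C2 drops to a single bond. C5-C9 rises to a double bond. The product `C[N:4]1[CH:5]=[C:9](C2OCCO2)[CH2:2][CH2:6]1` is a neutral five-membered ring with one nitrogen in it. In that ring N4 is an uncharged nitrogen bearing its methyl group, C5 keeps one hydrogen, C9 keeps the dioxolane ring, and C6 and C2 are methylene carbons joined to each other.

Gas phase, electronic energies, barriers from the reactant at its lowest located minimum; the geometries come from B3LYP-D3(BJ)/def2-SVP.

11.4 kcal/mol at M06-2X/def2-TZVP, 9.7 kcal/mol at ωB97M-V/def2-TZVP: this step's barrier moves by -1.7 kcal/mol between the two.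

For that change the class's median is -1.6 kcal/mol over 93 steps computed alike; eight of ten lie between -2.4 kcal/mol and -1.4 kcal/mol; this step lies inside that span.

For a next step of this class computed alike: add the class's median to the barrier at M06-2X/def2-TZVP and allow for 0.8 kcal/mol: in eight of ten or more of these steps the sum lay that near the barrier at ωB97M-V/def2-TZVP.

On this step itself 11.4 kcal/mol with the median added gives 9.8 kcal/mol, 0.1 kcal/mol from the 9.7 kcal/mol at ωB97M-V/def2-TZVP: within that allowance; taken as it is, the barrier at M06-2X/def2-TZVP misses that at ωB97M-V/def2-TZVP by 1.7 kcal/mol; this step is itself among the 93 steps counted.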